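How high is the barrier of this step, when one saddle point can be quoted as several different numbers?

Take the structures as drawn: `CC1(C)[CH:9]=[CH:1][CH:2]=[CH:3]1.C1CC1[C:7](C1CC1)=[S:8]>>CC1(C)[C@H:9]2[CH:1]=[CH:2][C@@H:3]1[S:8][C:7]2(C1CC1)C1CC1`. The diene is a five-membered ring. C9 and C3, its two ends, are both bonded to the ring carbon that carries two methyl groups. C7 carries two cyclopropyl groups and is double-bonded to S8. On the right of the arrow, C9-C7 and C3-S8 are new bonds. C7-S8 drops to a single bond, as do C9-C1 and C2-C3, while C1-C2 rises to a double bond.

The step drawn here, read from left to right, is a hetero-Diels-Alder reaction of a diene with a thiocarbonyl compound.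

That leaves two open questions. How high is the saddle point in each kind of energy, and from which starting point is it counted?

The setting, unless another is named: electronic energy, ωB97M-V/def2-TZVP//B3LYP-D3(BJ)/def2-SVP, the gas phase, with a barrier measured from the separated molecules. On that footing the step has a barrier of 17.8 kcal/mol at ωB97M-V/def2-TZVP//B3LYP-D3(BJ)/def2-SVP in the gas phase, in electronic energy, above the separated molecules.

Now go from one kind of energy to the next. Zero-point energy comes in with a barrier of 19.2 kcal/mol at ωB97M-V/def2-TZVP//B3LYP-D3(BJ)/def2-SVP in the gas phase, in electronic energy with zero-point energy, above the separated molecules. Enthalpy brings a barrier of 18.6 kcal/mol at ωB97M-V/def2-TZVP//B3LYP-D3(BJ)/def2-SVP in the gas phase, in enthalpy, above the separated molecules. Free energy brings a barrier of 33.4 kcal/mol at ωB97M-V/def2-TZVP//B3LYP-D3(BJ)/def2-SVP in the gas phase, in free energy (harmonic, 1 atm), above the separated molecules. As a shift, at B3LYP-D3(BJ)/def2-SVP in the gas phase, free energy (harmonic, 1 atm) in place of electronic energy raises the barrier, counted from the separated molecules, by 15.6 kcal/mol.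

The treatment of low modes after Grimme gives each vibration an entropy between that of a harmonic oscillator and that of a free rotor, nearer the rotor the softer the vibration, while zero-point energy and enthalpy stay harmonic. With it the step has a barrier of 33.5 kcal/mol at ωB97M-V/def2-TZVP//B3LYP-D3(BJ)/def2-SVP in the gas phase, in free energy (low modes after Grimme, 1 atm), above the separated molecules.

The standard state is the next thing to change. The harmonic treatment then gives a barrier of 31.5 kcal/mol at ωB97M-V/def2-TZVP//B3LYP-D3(BJ)/def2-SVP in the gas phase, in free energy (harmonic, 1 M), above the separated molecules. The treatment after Grimme gives a barrier of 31.6 kcal/mol at ωB97M-V/def2-TZVP//B3LYP-D3(BJ)/def2-SVP in the gas phase, in free energy (low modes after Grimme, 1 M), above the separated molecules.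

From where is the barrier counted? Up to here the zero has been the separated molecules, yet the two partners also form a complex. The step then has a barrier of 22.5 kcal/mol at ωB97M-V/def2-TZVP//B3LYP-D3(BJ)/def2-SVP in the gas phase, in electronic energy, above the complex of the two partners. The free energy from the same zero is a barrier of 27.6 kcal/mol at ωB97M-V/def2-TZVP//B3LYP-D3(BJ)/def2-SVP in the gas phase, in free energy (harmonic, 1 atm), above the complex of the two partners. Counted from the complex of the two partners the barrier in electronic energy at B3LYP-D3(BJ)/def2-SVP in the gas phase is 6.4 kcal/mol higher than counted from the separated molecules. One caution: in a basis of this size each partner borrows the other's basis functions once the two are close, which lowers the complex and the transition state by a few kcal/mol against the separated molecules (basis-set superposition).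

Where does the step lead? The calculation finds a reaction energy of -13.3 kcal/mol at ωB97M-V/def2-TZVP//B3LYP-D3(BJ)/def2-SVP in the gas phase, in electronic energy, between the minima at the two ends of the path. The geometry level has a reaction energy of -8.7 kcal/mol at B3LYP-D3(BJ)/def2-SVP in the gas phase, in electronic energy, between the minima at the two ends of the path.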